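The bonds that have to be made and broken carry their atom labels in `C[CH2:2][S:5][S@@:9](C)=[O:4]>>C[CH:2]=[S:5].C[S:9][OH:4]`. The step drawn here, read from left to right, is a syn elimination of a thiosulfinate over five centres, giving a thiocarbonyl compound and a sulfenic acid. The reactant `C[CH2:2][S:5][S@@:9](C)=[O:4]` is a single molecule in which S5-S9 joins two sulfur atoms. On the S5 side stands an ethyl group, whose methylene carbon C2 bears H2 and a methyl group. S9 bears a methyl group and the oxygen O4, and it carries a stereo mark in the drawing of the reactant. The product side holds two molecules, `C[CH:2]=[S:5]` and `C[S:9][OH:4]`. The first is the thiocarbonyl compound, in which C2-S5 rises to a double bond. The second is the sulfenic acid, in which S9-O4 drops to a single bond and S9 carries no stereo mark. H2-O4 is the new bond of the step; H2-C2 and S5-S9 are gone. The ring of five atoms at the transition state runs C2, S5, S9, O4, H2. The class is one in which one molecule becomes two; a single level serves throughout, B3LYP-D3(BJ)/def2-SVP in the gas phase, for geometries and harmonic frequencies too; the two reaction energies told here are taken between the separate, relaxed molecules of the two sides, as the product side's energy less the reactant side's; free energies are for ideal gases at 298.15 K, each species at 1 atm. The electronic reaction energy of this step, 15.4 kcal/mol, becomes 1.0 kcal/mol in free energy: the correction amounts to -14.4 kcal/mol. The entropy term alone comes to -12.4 kcal/mol: two molecules move and turn freely where one did, and what was vibration is now free motion; zero-point energy and thermal enthalpy make up the other -2.0 kcal/mol of the correction. Class aside, over 8,144 computed steps in which one molecule becomes two, none larger than 24 non-hydrogen atoms, the median correction is -15.1 kcal/mol, four in five from -17.1 kcal/mol to -13.3 kcal/mol; for a similar step of a class not counted here: take 15.1 kcal/mol off its electronic reaction energy; margin 2.0 kcal/mol. The margin is too narrow for some kinds of splitting, though, which take off about 18 kcal/mol. For the 83 steps counted in this class alone the correction has a median of -14.2 kcal/mol and spans -15.4 kcal/mol to -13.5 kcal/mol in four cases of five; the step told here stands inside that range. For a further step of the class: take 14.2 kcal/mol off its electronic reaction energy to obtain the one in free energy; margin 1.2 kcal/mol, that range's farthest reach from its median; both margins are on the correction between the two kinds of energy, neither on the level's own error. Here the rule by the count of molecules yields 0.3 kcal/mol and the calculation 1.0 kcal/mol: a gap of 0.7 kcal/mol, inside that rule's margin of 2.0 kcal/mol. Worked with the class's median, 15.4 kcal/mol less 14.2 kcal/mol comes to 1.2 kcal/mol, 0.2 kcal/mol from the computed 1.0 kcal/mol, inside the class's margin of 1.2 kcal/mol; the nearer estimate is the class's.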